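Let us start with what is drawn. On the left stands `[CH:3]#[N+:7][S-:6]`, a chain of three heavy atoms: C3 carries one hydrogen and is triply bound to N7, N7 bears the formal plus charge, and S6 at the far end bears the formal minus charge. Its partner is `[CH2:9]=[CH:5]C`, where C5 carries the methyl group and C9 is the bare methylene end. Two bonds form, C3-C9 and S6-C5, and C9-C5 drops to a single bond. The product, `C[C@H]1CC=NS1`, is a five-membered ring.

How high is the climb? The forecaster reasoned that the chain was a high-energy species with a soft sulfur end. It reasoned that the occupied orbital of the chain should mix with the empty orbital of the alkene, so the addition should be fast even on an unactivated alkene. The forecaster expected the methyl group on C5 to raise the barrier only slightly. It expected a negative reaction energy, because a carbon-carbon pi bond and one pi component of the carbon-nitrogen triple bond should be traded for two new single bonds.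

We need a convention before any energy: energies are given in electronic energy at ωB97M-V/def2-TZVP//B3LYP-D3(BJ)/def2-SVP in the gas phase, unless something else is named, and a barrier is counted from the separated molecules. For the bare climb the calculation gives a barrier in electronic energy above the separated molecules at ωB97M-V/def2-TZVP//B3LYP-D3(BJ)/def2-SVP in the gas phase that comes to 9.1 kcal/mol. The blind forecast of 12.0 kcal/mol for the barrier in electronic energy above the separated molecules at ωB97M-V/def2-TZVP//B3LYP-D3(BJ)/def2-SVP in the gas phase was 2.9 kcal/mol too high. The whole reaction comes out with a reaction energy in electronic energy between the separate, relaxed molecules of the two sides at ωB97M-V/def2-TZVP//B3LYP-D3(BJ)/def2-SVP in the gas phase that comes to -54.1 kcal/mol. On the overall balance, the blind forecast of -50.0 kcal/mol for the reaction energy in electronic energy between the separate, relaxed molecules of the two sides at ωB97M-V/def2-TZVP//B3LYP-D3(BJ)/def2-SVP in the gas phase was 4.1 kcal/mol too high.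

Now we keep the saddle point and change the kind of energy. With the zero-point term included we stand at a barrier in electronic energy with zero-point energy above the separated molecules at ωB97M-V/def2-TZVP//B3LYP-D3(BJ)/def2-SVP in the gas phase that comes to 10.5 kcal/mol. The enthalpy of activation is the heat content of the saddle point minus that of the starting molecules, with zero-point and thermal terms included. Here we read a barrier in enthalpy above the separated molecules at ωB97M-V/def2-TZVP//B3LYP-D3(BJ)/def2-SVP in the gas phase that comes to 9.6 kcal/mol. Going from electronic energy to enthalpy at B3LYP-D3(BJ)/def2-SVP in the gas phase moves the barrier, counted from the separated molecules, by 0.5 kcal/mol, which counts as about the same. Free energy is next, and here going from electronic energy to free energy (harmonic, 1 atm) at B3LYP-D3(BJ)/def2-SVP in the gas phase raises the barrier, counted from the separated molecules, by 11.6 kcal/mol. That step brings us to a barrier in free energy (harmonic, 1 atm) above the separated molecules at ωB97M-V/def2-TZVP//B3LYP-D3(BJ)/def2-SVP in the gas phase that comes to 20.7 kcal/mol. Treating the low modes after Grimme, we have a barrier in free energy (low modes after Grimme, 1 atm) above the separated molecules at ωB97M-V/def2-TZVP//B3LYP-D3(BJ)/def2-SVP in the gas phase that comes to 20.9 kcal/mol. Moving the standard state as well, we arrive at a barrier in free energy (low modes after Grimme, 1 M) above the separated molecules at ωB97M-V/def2-TZVP//B3LYP-D3(BJ)/def2-SVP in the gas phase that comes to 19.0 kcal/mol.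

Every count so far starts from the separated molecules. The two partners also form a complex, and that offers a second zero. From there the calculation has a barrier in electronic energy above the complex of the two partners at ωB97M-V/def2-TZVP//B3LYP-D3(BJ)/def2-SVP in the gas phase that comes to 12.6 kcal/mol. In the last kind of energy we reached, the same zero yields a barrier in free energy (low modes after Grimme, 1 M) above the complex of the two partners at ωB97M-V/def2-TZVP//B3LYP-D3(BJ)/def2-SVP in the gas phase that comes to 15.0 kcal/mol.

How far apart do the two zeros lie? Counted from the complex of the two partners the barrier in electronic energy at B3LYP-D3(BJ)/def2-SVP in the gas phase is 4.5 kcal/mol higher than counted from the separated molecules. The depth of the complex is no sharp number here: in a double-zeta basis close partners borrow each other's basis functions, and that lowers both the complex and the transition state by a few kcal/mol against the separated molecules.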